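Read off the structures as drawn, the two reacting carbons of `C[C:8](C=O)=[CH2:7]` carry different groups: C8 bears a methyl group and a formyl group, and C7, at the other end of the double bond, bears two hydrogens. The formyl carbon is attached directly to C8, which places its carbon-oxygen double bond next to the reacting double bond. The partner `[CH:5]#[N+:6][CH2-:3]` is a chain of three heavy atoms with hydrogen as its one kind of substituent. C5 carries one hydrogen and is triply bonded to N6, N6 carries the formal positive charge and no hydrogen, and C3 carries two hydrogens and the formal negative charge.

The two molecules join end to end in one step. C5-C8 forms, linking the carbon with one hydrogen to the carbon that bears the methyl and formyl groups. C3-C7 forms, linking the two methylene ends. C8-C7 drops to a single bond. Between C5 and N6, the drawn triple bond becomes a double bond, and the formal charges on N6 and C3 are gone from the drawing of the neutral product.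

The product `C[C@@:8]1(C=O)[CH:5]=[N:6][CH2:3][CH2:7]1` is a five-membered ring that holds one nitrogen atom and one carbon-nitrogen double bond. The formyl carbon-oxygen double bond appears unchanged in it. The methyl and formyl groups both stay on C8, now a ring carbon bonded to C5 and C7, and the drawing gives this centre one defined configuration. C5 keeps its hydrogen and stands in the ring between C8 and N6. C3 and C7 are adjacent ring methylene carbons, with C3 bonded to N6 and C7 bonded to C8.

This reaction's class has a card, which rests on 36 reactions of our own computing; each is, as drawn, a 1,3-dipolar cycloaddition of a nitrile ylide to an alkene, and has a path that joins its two ends; all of them are computed here along the path that bonds the substituted carbon of the alkene to the nitrile carbon of the dipole, and pair a nitrile ylide with a 1,1-disubstituted alkene or a monosubstituted alkene. Energies are electronic energies at ωB97M-V/def2-TZVP//B3LYP-D3(BJ)/def2-SVP in the gas phase; a barrier counts from the separated molecules. From 0.2 kcal/mol to 10.2 kcal/mol run the middle eight tenths of the card's barriers; the median of all is 4.7 kcal/mol. As an estimate for a member left out, the median of the others has a mean absolute error of 3.7 kcal/mol; for 22% of the members it lies within two kcal/mol. This reaction's own estimate, made without it, is 4.9 kcal/mol. Calculated, the barrier is 3.8 kcal/mol. That lies inside the span of the card's middle eight tenths. The estimate came out 1.1 kcal/mol too high, a miss smaller than the card's mean error of 3.7 kcal/mol. At the saddle point, for C5-C8 eight of ten of the card's reactions have 2.39 Å to 2.56 Å, the card estimates 2.48 Å, and the calculation gives 2.54 Å; for C3-C7 eight of ten of the card's reactions have 2.36 Å to 2.51 Å, the card estimates 2.44 Å, and the calculation gives 2.37 Å. The saddle point is early, judged by how far the bond changes have come.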